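`C1CCC(=[S:2])CC1.C1CC1[C:1](=[O:8])[O:3][OH:9]`

Note to self: start from the drawing. The first partner is a six-membered carbon ring with one ring carbon carrying a doubly bonded sulfur. That sulfur is S2, the terminal atom of the group. The second partner is a peracid with a cyclopropyl group on its carbonyl carbon. In the labels, C1 holds the cyclopropyl group, the carbonyl oxygen O8 and O3; O3 is joined to O9, and O9 carries H9. The drawing: `C1CCC(=[S:2])CC1.C1CC1[C:1](=[O:8])[O:3][OH:9]>>C1CCC(=[S:2]=[O:9])CC1.C1CC1[C:1]([OH:8])=[O:3]`.

As drawn, from left to right, this step is an oxidation of a thiocarbonyl compound at sulfur to a sulfine (a thiocarbonyl oxide) by a peracid.

From the drawing, S2-O9 forms and H9-O8 forms, while O9-H9 breaks and O9-O3 breaks. So O9 goes from O3 to S2, and H9 goes from O9 to O8.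

From the structures one would expect S2 to attack O9 as a soft, polarizable nucleophile. The forecaster reasoned that such a sulfur should be easier to oxidize than an alkene and that the barrier should lie below that of a simple alkene epoxidation by the same peracid. The forecaster pictured a single transition state with the oxygen transfer and the proton transfer coupled. It reasoned that the heavy atoms should move ahead of the proton, so that O9-O3 would change before H9-O8. H9 would complete its shift to O8 only after the peroxide bond had substantially broken, all within one continuous descent. The forecaster judged that a good nucleophile and a reasonably exothermic step should make the transition state early.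

Now the calculation. Unless something else is named, barriers are counted from the complex of the two partners and given in electronic energy, in the gas phase, at B3LYP-D3(BJ)/def2-SVP. Bond orders are Wiberg bond orders in the IAO basis.

Look at the atoms around O9 on the climb: 26% of the way along the stretch of the path in which the bonds change, the electronic energy at B3LYP-D3(BJ)/def2-SVP in the gas phase lies 16.1 kcal/mol above the complex of the two partners; S2-O9 measures 2.33 Å (bond order 0.29), H9-O8 measures 1.74 Å (0.11), O9-H9 measures 1.00 Å (0.74), O9-O3 measures 1.69 Å (0.67).

Where does the transition state lie? The transition state lies at 38% of the stretch of the path in which the bonds change. The blind forecast that the transition state would be early holds: judged by how far the bond changes have come at the transition state, 25% on average (under 40% early, over 60% late), the transition state is early; the per cent of the stretch says where it lies on the way, which is another measure.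

How high is it? The calculation gives a 22.9 kcal/mol barrier above the complex of the two partners, in electronic energy at ωB97M-V/def2-TZVP//B3LYP-D3(BJ)/def2-SVP in the gas phase. Beside it, the path's own barrier comes out as a 16.9 kcal/mol barrier above the complex of the two partners, in electronic energy at B3LYP-D3(BJ)/def2-SVP in the gas phase. The blind forecast of 14.0 kcal/mol for the barrier in electronic energy above the complex of the two partners at B3LYP-D3(BJ)/def2-SVP in the gas phase turned out 2.9 kcal/mol too low.

Do the bonds change together or one after the other? The blind forecast that O9-O3 would change before H9-O8 along the path holds: along the path O9-O3 changes before H9-O8. For the two bonds in that comparison, O9-O3 has made half of its change by 42% of the stretch of the path in which the bonds change, and H9-O8 has made half of its change by 88% of that stretch. Turning to S2, S2-O9 has made half of its change by 53% of that stretch, and along the path O9-H9 lags behind S2-O9. For H9, along the path H9-O8 and O9-H9 change together. The blind forecast that the path would run in one stage holds: the path runs in one stage.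

Next, H9 between O9 and O8: 100% of the way along the stretch of the path in which the bonds change, the electronic energy at B3LYP-D3(BJ)/def2-SVP in the gas phase lies 18.4 kcal/mol below the complex of the two partners; S2-O9 measures 1.63 Å (bond order 1.11), H9-O8 measures 1.08 Å (0.64), O9-H9 measures 1.52 Å (0.21), O9-O3 measures 2.34 Å (0.02).

From the point at 100% of that stretch the energy has 27.2 kcal/mol yet to fall to the minimum at the product end of the path. The step has a reaction energy of -45.6 kcal/mol between the minima at the two ends of the path, in electronic energy at B3LYP-D3(BJ)/def2-SVP in the gas phase. Oxidised sulfur needs a larger basis than def2-SVP. With the geometries unchanged, a better level, ωB97M-V/def2-TZVP, gives this step a reaction energy of -56.2 kcal/mol.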